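Read as drawn, the step is `Oc1c[c:6]c(N(C[CH:8]=[CH2:7])C(c2ccc(OC)cc2)=O)c(NC(=O)c2ccc(cc2)OC)c1>>C1[C@H:8]([c:6]2cc(cc(c2N1C(=O)c1ccc(cc1)OC)NC(=O)c1ccc(cc1)OC)O)[CH2:7]`. C6 is the radical carbon of an aromatic ring. One of its ring neighbours carries a tertiary amide nitrogen, and that nitrogen bears a methoxybenzoyl group and the allyl group, whose alkene carbons are C8 and C7. The next carbon round the ring carries a second amide group through its nitrogen, a hydroxyl group stands meta to C6, and the other ring neighbour of C6 bears hydrogen. The reaction is a five-membered ring closure by an aryl radical onto an allyl group. C8-C6 forms, and C7-C8 becomes single. In the product, C8 stands in the new ring and C7 is a methylene radical carbon outside it.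

How far apart are C8 and C6 at the transition state, and how long is C7-C8 there? The optimised structure has C8-C6 of length 2.29 Å at the saddle point, with C7-C8 at 1.35 Å at the transition state. For comparison, the allyl double bond shows C7-C8 measuring 1.32 Å at the start of the path. The closed structure carries C8-C6 at 1.52 Å in the path's last minimum, with C7-C8 of length 1.48 Å in the path's last minimum.

How large is the barrier, and where does the step end? For the energies, the measure is gas-phase electronic energy, from the path's first minimum. Energies and geometries stem from the neural network potential OrbMol v2. The computation yields a 3.2 kcal/mol barrier for the ring closure. The balance of the step is a reaction energy that comes to -33.1 kcal/mol from one end of the path to the other. One initial conformer lies behind the barrier. The potential imitates ωB97M-V in def2-TZVPD.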